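The structures as drawn are `c1cc(ccc1-n1ccc(=O)c2c1[n:6]cnc2N)N.[CH2:8]([Br:7])c1ccc(cc1)F>>c1c(ccc(F)c1)[CH2:8][n+:6]1cnc(c2c(=O)ccn(-c3ccc(N)cc3)c21)N.[Br-:7]`. In the substrate, N6 stands in a six-membered ring that also holds a second ring nitrogen and a carbon bearing an amino group. The two neighbours of N6 are a ring carbon bearing hydrogen and a fusion carbon, and that fusion carbon is bonded to the ring nitrogen carrying the aminophenyl group. In the fluorobenzyl bromide, C8 bears two hydrogens, Br7 and a benzene ring with fluorine in the para position. N6-C8 forms and C8-Br7 breaks; in the product N6 carries a formal positive charge, and bromide stands apart. The change drawn is an SN2 attack on an alkyl halide by the ring nitrogen of a pyridine-type heteroarene.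

How high is the barrier of this step? Which kind of energy does a quoted height refer to, and which zero? For the numbers that come next, energies are gas-phase electronic energy, measured from the separated molecules, unless noted. OrbMol v2 (a neural network potential) produced energies and coordinates. The saddle point of this step stands at a barrier of 23.2 kcal/mol in electronic energy above the separate molecules. The path began from one initial conformer.

What happens to that height in free energy? The entropy of the soft vibrations needs a word here. In the treatment of low modes after Grimme, the entropy of each vibration lies between that of a harmonic oscillator and that of a free rotor, the softer vibrations lying closer to the rotor, while zero-point energy and enthalpy stay harmonic. The same saddle point now carries a barrier of 38.4 kcal/mol in free energy (Grimme's treatment of low modes, 1 atm and 298 K) above the separated molecules. Free energy instead of electronic energy raises the barrier measured from the separate molecules by 15.2 kcal/mol.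

What of the zero itself? Two partners offer two zeros: the separate molecules, and the two molecules bound as one pair. With the bound pair as the reference, the saddle point stands at a barrier of 33.7 kcal/mol in electronic energy above the two partners' complex. Counting from the two partners' complex instead of the separated molecules adds 10.5 kcal/mol to the electronic barrier. The free-energy counterpart is a barrier of 34.3 kcal/mol in free energy above the two partners' complex. The potential mimics ωB97M-V/def2-TZVPD.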